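`O=c1o[cH:3][cH:1][cH:4][cH:9]1.O=[N+]([O-])[CH:6]=[CH2:7]>>O=C1O[C@H:3]2[CH:1]=[CH:4][C@@H:9]1[C@H:6]([N+](=O)[O-])[CH2:7]2`

`O=c1o[cH:3][cH:1][cH:4][cH:9]1.C1CC1[CH:6]=[CH2:7]>>O=C1O[C@@H:3]2[CH:1]=[CH:4][C@H:9]1[C@@H:6](C1CC1)[CH2:7]2`

As drawn, from left to right, either reaction is a Diels-Alder reaction of a 2-pyrone with an alkene.

Same diene in both reactions: the pyrone, a six-membered ring of the carbonyl carbon, the ring oxygen, C3, C1, C4 and C9. C3 is bonded to the ring oxygen and C9 to the carbonyl carbon; these two carbons are the ends of the diene. The partner each time is a monosubstituted alkene, with C6 and C7 as its two carbons. Two bonds form in both reactions, C9-C6 and C3-C7, and none breaks. C6-C7 drops to a single bond, as do C1-C3 and C9-C4, and C4-C1 rises to a double bond. The one changed group sits on C6, an atom of a forming bond; C7 is an unsubstituted methylene end. In the nitro member that group is a nitro group, bonded through its nitrogen, which carries a formal positive charge beside an oxygen with a formal negative one. In the cyclopropyl member it is a three-membered carbon ring, bonded through one ring carbon. Each product is a bicyclic ester with C3 and C9 as bridgeheads, linked by three two-atom bridges: the ring oxygen with the carbonyl carbon, C1 with C4, and C7 with C6, which still bears its group.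

Both kinds of energy are computed on one set of geometries, optimised at B3LYP-D3(BJ)/def2-SVP, with the harmonic frequencies from there; the two barriers have the same kind of zero: the separated molecules; all barriers here come from one level, B3LYP-D3(BJ)/def2-SVP, in the gas phase; a gap is called only where it is larger than 1.0 kcal/mol; for the free energies every molecule counts as an ideal gas at 1 atm and 298.15 K; the free energy, unlike the electronic energy, counts that two separate molecules give up free motion to reach one saddle point.

The barriers in electronic energy are 11.4 kcal/mol for the nitro member and 16.4 kcal/mol for the cyclopropyl member; the gap is 5.0 kcal/mol, and the lower barrier is the nitro member's.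

For the nitro member the barrier in free energy is 26.5 kcal/mol, for the cyclopropyl member it is 31.0 kcal/mol; between the two lies a gap of 4.5 kcal/mol, the nitro member being the lower.

The change from electronic energy to free energy moves the nitro member's barrier by +15.1 kcal/mol and the cyclopropyl member's by +14.6 kcal/mol; with its sign, as the cyclopropyl member's barrier less the nitro member's, the gap reads +5.0 kcal/mol and then +4.5 kcal/mol: a move of 0.5 kcal/mol.

For the 183 pairs counted in this class, which 132 reactions make up, a barrier's move has a median size of 15.0 kcal/mol, a gap's move one of 0.4 kcal/mol, and eight of ten gaps move by no more than 0.7 kcal/mol; 132 of the pairs have a gap that is called in electronic energy: in free energy the order is kept in 119 of these, turned round in 1 and too close to call in 12; the count takes in this pair too.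

If a further pair of this class is in question, the gap in electronic energy stands for the gap in free energy, give or take 0.7 kcal/mol in eight cases of ten; the barriers themselves move at least twice as far: 15.0 kcal/mol in the median against 0.4 kcal/mol; the 0.7 kcal/mol comes from the spread of the gaps' moves and says nothing of the error of the harmonic treatment.

For this pair the gap's move is 0.5 kcal/mol: within the 0.7 kcal/mol that covers eight cases of ten; the pair's order holds: the nitro member has the lower barrier in electronic energy and in free energy.

How often such an estimate holds was counted on some computed cases of the class; for further cases it may hold less often.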